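I start from the drawing: `C[Si](C)(C)[N:2]=[N+:1]=[N-:3].CC/[CH:4]=[CH:7]/C=O>>CC[C@H:4]1[N:3]=[N:1][N:2]([Si](C)(C)C)[C@@H:7]1C=O`. N2 carries the trimethylsilyl group. N1, in the middle of the chain, holds the formal positive charge. N3, at the end of the chain, holds the formal negative charge and bears no substituent. On the other partner, C4 and C7 are the two ends of the double bond. C7 carries the carbonyl group and C4 carries the ethyl group. On the right side, N2 is joined to C7 and N3 is joined to C4, so a ring of five atoms closes: C4, N3, N1, N2, C7. Two bonds form, N2-C7 and N3-C4. C7-C4 drops to a single bond, and N2-N1 drops to a single bond.

As drawn, from left to right, this step is a 1,3-dipolar cycloaddition of an azide to an alkene.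

At the transition state the reacting atoms form a ring of five atoms. The shape is s-trans, with the oxygen of the carbonyl group on the side of its bond to C7 away from the double bond C7-C4.

Now I want the barrier. How high is it? Which barrier do I mean, when one saddle point carries several numbers? How far does each kind of energy move it, and in which direction?

I fix my reference before any number: what follows is electronic energy at ωB97M-V/def2-TZVP on geometries from B3LYP-D3(BJ)/def2-SVP in the gas phase, with each barrier counted from the separated molecules, wherever nothing else is named. On that footing, the calculation gives a barrier of 20.8 kcal/mol at ωB97M-V/def2-TZVP//B3LYP-D3(BJ)/def2-SVP in the gas phase, in electronic energy, above the separated molecules. That is my baseline, and I move on from it one term at a time.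

The first term is the energy of vibration that a molecule keeps even in its lowest state. With that term in, I reach a barrier of 22.0 kcal/mol at ωB97M-V/def2-TZVP//B3LYP-D3(BJ)/def2-SVP in the gas phase, in electronic energy with zero-point energy, above the separated molecules. Seen as a shift, going from electronic energy to electronic energy with zero-point energy at B3LYP-D3(BJ)/def2-SVP in the gas phase raises the barrier, counted from the separated molecules, by 1.2 kcal/mol.

Enthalpy is next, and I write down a barrier of 21.4 kcal/mol at ωB97M-V/def2-TZVP//B3LYP-D3(BJ)/def2-SVP in the gas phase, in enthalpy, above the separated molecules. As a shift, going from electronic energy to enthalpy at B3LYP-D3(BJ)/def2-SVP in the gas phase moves the barrier, counted from the separated molecules, by 0.6 kcal/mol: the two values count as about the same.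

With free energy, the saddle point stands at a barrier of 35.7 kcal/mol at ωB97M-V/def2-TZVP//B3LYP-D3(BJ)/def2-SVP in the gas phase, in free energy (harmonic, 1 atm), above the separated molecules. As a shift, going from electronic energy to free energy (harmonic, 1 atm) at B3LYP-D3(BJ)/def2-SVP in the gas phase raises the barrier, counted from the separated molecules, by 14.9 kcal/mol.

Then I turn to the treatment of the low modes. Here I note a barrier of 36.3 kcal/mol at ωB97M-V/def2-TZVP//B3LYP-D3(BJ)/def2-SVP in the gas phase, in free energy (low modes after Grimme, 1 atm), above the separated molecules.

The standard state is the last term. For the harmonic treatment I now have a barrier of 33.8 kcal/mol at ωB97M-V/def2-TZVP//B3LYP-D3(BJ)/def2-SVP in the gas phase, in free energy (harmonic, 1 M), above the separated molecules. For the low modes after Grimme I have a barrier of 34.4 kcal/mol at ωB97M-V/def2-TZVP//B3LYP-D3(BJ)/def2-SVP in the gas phase, in free energy (low modes after Grimme, 1 M), above the separated molecules.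

That settles the barrier, so I look at where the step leads. The step has a -8.6 kcal/mol reaction energy at B3LYP-D3(BJ)/def2-SVP in the gas phase, in electronic energy, between the minima at the two ends of the path. It also has a -15.2 kcal/mol reaction energy at ωB97M-V/def2-TZVP//B3LYP-D3(BJ)/def2-SVP in the gas phase, in electronic energy, between the minima at the two ends of the path.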